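Bonds to make and break, read off `CC(N)=[C:8]=[C:4]([NH2:1])[CH3:9]>>C/C(N)=[C:8](\[C-:4]=[NH2+:1])[CH3:9]`: C9-C8 has to form and C9-C4 has to break. A class means here the same pattern of bonds that form, break or change their order, between the same elements; its members are steps of two public data sets, computed anew.

Start with the reactant, `CC(N)=[C:8]=[C:4]([CH3:9])[NH2:1]`, an allene: a spine of three carbons with C8 in the middle, doubly bonded to both of its neighbours. C8 carries no substituent. C4 sits at one end of the spine and carries two groups, the amino nitrogen N1 and the methyl carbon C9. The other end of the spine has no label. It carries a methyl group and an amino group of its own, and neither of them takes part in the change. Nothing in the reactant is charged as drawn.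

So the whole methyl group C9 shifts by one atom along the spine, from the end carbon C4 to the central carbon C8. Note to self: no hydrogen changes place here. N1 keeps its two hydrogens and C9 keeps its three. Two further bonds change on the way. C4-N1 rises to a double bond, and C4-C8 drops to a single bond. The double bond from C8 to the unlabelled end carbon stays as drawn.

New in the product, `C/C(N)=[C:8](/[CH3:9])[C-:4]=[NH2+:1]`: C8 now bears the methyl group C9, and C4 has two neighbours, C8 and N1, with a formal negative charge on C4 and a formal positive charge on N1. At the saddle point, C4, C8 and C9 form a three-membered ring, and C4-N1 lies outside that ring.

Electronic energies in the gas phase, barriers from the minimum at the reactant end of the path; both levels on geometries from B3LYP-D3(BJ)/def2-SVP.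

This step's barrier is 70.8 kcal/mol at B3LYP/def2-SVP and 70.1 kcal/mol at B3LYP-D3(BJ)/def2-SVP: it moves by -0.7 kcal/mol.

Among the 116 steps of its class computed alike the median move is -0.1 kcal/mol; between -0.6 kcal/mol and +0.3 kcal/mol lie eight of ten: this step lies under the lower end of that span.

A small median move, -0.1 kcal/mol: what counts on a next step of this class computed alike is the allowance, 0.5 kcal/mol around the barrier at B3LYP/def2-SVP with the median added: it held in eight of ten or more of these steps.

On this step itself 70.8 kcal/mol with the median added gives 70.7 kcal/mol, 0.6 kcal/mol from the 70.1 kcal/mol at B3LYP-D3(BJ)/def2-SVP: outside that allowance; taken as it is, the barrier at B3LYP/def2-SVP misses that at B3LYP-D3(BJ)/def2-SVP by 0.7 kcal/mol; this step is itself among the 116 steps counted.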